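In `[CH2:1]=[S+:7][O-:3].C[C:4](C)=[CH:9]C(=O)C(F)(F)F>>C[C:4]1(C)[CH2:1][S:7][O:3][C@H:9]1C(=O)C(F)(F)F`, two bonds have to be made, C1-C4 and O3-C9, and C1-S7 and C4-C9 each drops to a single bond. The step drawn here, read from left to right, is a 1,3-dipolar cycloaddition of a sulfine (a thiocarbonyl oxide) to an alkene.

The sulfine `[CH2:1]=[S+:7][O-:3]` is a chain of three heavy atoms. C1, a methylene end with two hydrogens, is double-bonded to S7, which carries the formal positive charge, and S7 is single-bonded to O3, which carries the formal negative charge. C1 and O3 are the two ends of this chain, and they are the atoms that take up the new bonds. The alkene `C[C:4](C)=[CH:9]C(=O)C(F)(F)F` has different substituents at the two carbons of its double bond. C4 bears two methyl groups and no hydrogen. C9 bears one hydrogen and a carbonyl carbon, and that carbonyl carbon carries a trifluoromethyl group. The pairing of the ends is specific as drawn: the methylene end C1 joins C4, the carbon with the two methyl groups, and O3 joins C9, the carbon next to the carbonyl group. S7 and O3 remain bonded to each other, with a single bond drawn on both sides of the arrow.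

The product `C[C:4]1(C)[CH2:1][S:7][O:3][C@H:9]1C(=O)C(F)(F)F` holds a new five-membered ring of C1, S7, O3, C9 and C4, and it carries no formal charges. C4 is now a quaternary carbon, and C9, which bears O3, its hydrogen and the trifluoromethyl ketone group, is drawn as a stereocentre of defined configuration.

Gas phase, electronic energies, barriers from the separated molecules; the geometries come from B3LYP-D3(BJ)/def2-SVP. This step's barrier is 18.5 kcal/mol at B3LYP/def2-SVP and 9.3 kcal/mol at B3LYP-D3(BJ)/def2-SVP: it moves by -9.2 kcal/mol. That move has a median of -10.3 kcal/mol in its class (423 steps computed alike) and runs from -12.4 kcal/mol to -8.1 kcal/mol in eight of ten: this step lies inside that span. Add the class's median to a barrier at B3LYP/def2-SVP: in eight of ten or more of these steps the sum lay within 2.2 kcal/mol of the barrier at B3LYP-D3(BJ)/def2-SVP; on a next step of the class allow for as much. For this step the sum is 8.2 kcal/mol and the barrier at B3LYP-D3(BJ)/def2-SVP 9.3 kcal/mol: 1.1 kcal/mol apart, within the allowance. Oxidised sulfur needs a larger basis than def2-SVP. B3LYP-D3(BJ)/def2-SVP puts this step's barrier too low: on the same geometries ωB97M-V/def2-TZVP gives 21.8 kcal/mol.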